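The case discussed here is a single exchange between two small molecules, written with its reacting atoms labelled: `FC(F)[CH2:1][OH:6].C1COC([CH:3]=[O:4])O1>>FC(F)[CH:1]=[O:6].C1COC([CH2:3][OH:4])O1`. In the alcohol on the left, C1 carries the hydroxyl oxygen O6, the hydrogen H1 and a difluoromethyl group, and H6 is bonded to O6. In the aldehyde partner, C3 is doubly bonded to O4 and joined to a ring carbon that stands between two oxygens. That ring has five members. As drawn, from left to right, this step is an uncatalysed transfer of two hydrogens from an alcohol to a carbonyl group.

Read from the drawing, two bonds must break, H1-C1 and O6-H6, and two must form, H1-C3 and H6-O4. C1-O6 gains double-bond character, and C3-O4 drops to a single bond. So H1 passes from carbon to carbon, and H6 passes from oxygen to oxygen.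

How high does the saddle point between these two sides lie? How far does that number differ from one level to the next? Which level is right stays outside what this one case can show. The geometries come from B3LYP-D3(BJ)/def2-SVP: the saddle point and the minima on both sides were optimised there, in gas phase, and every other level below is a single point on those same structures. What follows is electronic energy at B3LYP-D3(BJ)/def2-SVP in the gas phase, with each barrier counted from the separated molecules, wherever nothing else is named.

The shifts come first, taken one functional after another and, within each functional, one basis set after another. From B3LYP-D3(BJ)/def2-SVP to M06-2X/6-31G(d)//B3LYP-D3(BJ)/def2-SVP the barrier, counted from the separated molecules, rises by 7.4 kcal/mol; both barriers are in electronic energy in the gas phase. Keeping that functional and changing the basis set, from B3LYP-D3(BJ)/def2-SVP to M06-2X/def2-TZVP//B3LYP-D3(BJ)/def2-SVP the barrier, counted from the separated molecules, rises by 8.9 kcal/mol; both barriers are in electronic energy in the gas phase. A second functional comes next, again in two basis sets. From B3LYP-D3(BJ)/def2-SVP to PBE0-D3(BJ)/def2-SVP//B3LYP-D3(BJ)/def2-SVP the barrier, counted from the separated molecules, falls by 2.2 kcal/mol; both barriers are in electronic energy in the gas phase. With its other basis set, from B3LYP-D3(BJ)/def2-SVP to PBE0-D3(BJ)/def2-TZVP//B3LYP-D3(BJ)/def2-SVP the barrier, counted from the separated molecules, rises by 2.5 kcal/mol; both barriers are in electronic energy in the gas phase. The remaining level enters with one basis set alone, and here from B3LYP-D3(BJ)/def2-SVP to ωB97X-D/def2-TZVP//B3LYP-D3(BJ)/def2-SVP the barrier, counted from the separated molecules, rises by 8.4 kcal/mol; both barriers are in electronic energy in the gas phase.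

What, then, are the barriers themselves? Level after level on the same structures (the saddle point and the minima on both sides, from B3LYP-D3(BJ)/def2-SVP), the barrier in electronic energy above the separated molecules in the gas phase reads 20.2 kcal/mol at B3LYP-D3(BJ)/def2-SVP, 27.6 kcal/mol at M06-2X/6-31G(d), 29.1 kcal/mol at M06-2X/def2-TZVP, 18.0 kcal/mol at PBE0-D3(BJ)/def2-SVP, 22.7 kcal/mol at PBE0-D3(BJ)/def2-TZVP and 28.6 kcal/mol at ωB97X-D/def2-TZVP.

A separate question concerns the two sides of the equation, taken as separate molecules with no saddle point involved. What energy lies between them? The step as drawn carries a 1.7 kcal/mol reaction energy at B3LYP-D3(BJ)/def2-SVP in the gas phase, in electronic energy, between the separate, relaxed molecules of the two sides. Taking the levels in the same order as before, the next two entries are a 2.0 kcal/mol reaction energy at M06-2X/6-31G(d)//B3LYP-D3(BJ)/def2-SVP in the gas phase, in electronic energy, between the separate, relaxed molecules of the two sides and a 2.0 kcal/mol reaction energy at M06-2X/def2-TZVP//B3LYP-D3(BJ)/def2-SVP in the gas phase, in electronic energy, between the separate, relaxed molecules of the two sides. The remaining entries are a 1.7 kcal/mol reaction energy at PBE0-D3(BJ)/def2-SVP//B3LYP-D3(BJ)/def2-SVP in the gas phase, in electronic energy, between the separate, relaxed molecules of the two sides, a 1.7 kcal/mol reaction energy at PBE0-D3(BJ)/def2-TZVP//B3LYP-D3(BJ)/def2-SVP in the gas phase, in electronic energy, between the separate, relaxed molecules of the two sides and a 1.5 kcal/mol reaction energy at ωB97X-D/def2-TZVP//B3LYP-D3(BJ)/def2-SVP in the gas phase, in electronic energy, between the separate, relaxed molecules of the two sides.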